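`C[O:8][C@:7](C)(O)[CH2:5][NH2:3]`

Start with what the drawing shows and trust nothing more. C7 carries a methyl group, a hydroxyl group and the methoxy oxygen O8, and its neighbour C5 is a methylene carbon bearing the amino nitrogen N3. The reaction as drawn is `C[O:8][C@:7](C)(O)[CH2:5][NH2:3]>>C[O:8][CH2:5][C@:7](C)(O)[NH2:3]`. C7-N3 and C5-O8 form, while C7-O8 and C5-N3 break. The amino and methoxy groups thus trade places across the carbon-carbon bond, and the reacting atoms form a ring of four atoms at the transition state.

What may one look for from these structures alone? The forecaster reasoned that both heteroatoms would have to pass through bridging positions at once. The forecaster judged that the new bonds would be only partly formed while the old ones were already stretched, and it expected this to make the exchange costly. C7 was expected to tolerate the loss of O8 best, since its hydroxyl oxygen should stabilise it. The forecaster thought that N3 would be the stronger nucleophile and would reach for C7 as C7-O8 lengthened. O8 was expected to lag and to attach to C5 only once C5 had begun to release N3. C7-N3 should therefore run ahead of C5-O8. The transition state should sit midway, since the bond strengths to carbon should be similar and the overall energy change should be small. The forecaster pictured a region where N3 would already bridge while O8 would have barely moved. The forecaster concluded that the path would run in two stages.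

Those are claims, and they need testing. For the numbers, what follows is electronic energy at B3LYP-D3(BJ)/def2-SVP in the gas phase wherever nothing else is named, with each barrier counted from the minimum at the reactant end of the path. The bond orders are of Wiberg's kind, in the IAO basis.

Where do C7-O8 and C5-N3 stand on the climb? 26% into the stretch of the path in which the bonds change, the electronic energy at B3LYP-D3(BJ)/def2-SVP in the gas phase stands at 56.2 kcal/mol above the minimum at the reactant end of the path; C7-N3 is 2.15 Å long (bond order 0.09), C5-O8 is 2.38 Å long (0.02), C7-O8 is 2.06 Å long (0.51), C5-N3 is 1.47 Å long (0.97).

Do the four bonds change together, or does one of them go first? Along the path C7-N3 lags behind C7-O8, and along the path C5-N3 lags behind C7-O8. Along the path C7-O8 changes before C5-O8. The blind forecast that C7-N3 would change before C5-O8 along the path has the numbers leaning in its favour: they put C7-N3 ahead, though not by enough on every measure for a firm call. On the number of phases, the forecast that the path would run in two stages does not hold: along the path the bonds change in one stage.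

Where exactly is the saddle point? The transition state lies at 57% of the stretch of the path in which the bonds change. The blind forecast that the transition state would be central holds: the four forming and breaking bonds have made 50% of their change in bond order at the transition state, on average: by that measure (under 40% early, over 60% late) it is central; where it lies on the way, in per cent of the stretch, is another measure.

How high does it stand? The calculation gives a barrier in electronic energy above the minimum at the reactant end of the path at ωB97M-V/def2-TZVP//B3LYP-D3(BJ)/def2-SVP in the gas phase that comes to 90.3 kcal/mol, and beside it a barrier in electronic energy above the minimum at the reactant end of the path at B3LYP-D3(BJ)/def2-SVP in the gas phase that comes to 88.8 kcal/mol. The blind forecast of 55.0 kcal/mol for the barrier in electronic energy above the minimum at the reactant end of the path at B3LYP-D3(BJ)/def2-SVP in the gas phase was 33.8 kcal/mol too low.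

And what is left of C7-O8 and C5-N3 at the close of the stretch? 99% into the stretch of the path in which the bonds change, the electronic energy at B3LYP-D3(BJ)/def2-SVP in the gas phase stands at 22.9 kcal/mol above the minimum at the reactant end of the path; C7-N3 is 1.50 Å long (bond order 0.95), C5-O8 is 1.56 Å long (0.88), C7-O8 is 2.45 Å long (0.02), C5-N3 is 2.19 Å long (0.06). The point at 99% of that stretch is not the path's end: its energy stands 20.4 kcal/mol above the minimum at the product end of the path. The step has a 2.5 kcal/mol reaction energy in electronic energy between the minima at the two ends of the path at B3LYP-D3(BJ)/def2-SVP in the gas phase.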